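Which number do I quote as the barrier of this step?

Let us begin with what the drawing tells us, before any energy comes in: `C[C:8](C)([C:9]#[CH:5])[O:1][S@@:3](=O)c1cc(F)cc(F)c1>>C[C:8](C)=[C:9]=[CH:5][S:3](=O)(c1cc(F)cc(F)c1)=[O:1]`. On the left, C8 carries two methyl groups and is bonded to O1 and to C9. C9 is triple-bonded to C5, the end carbon, which bears a hydrogen. O1 leads on to the sulfur S3, which holds a second oxygen and a phenyl ring with two fluorine atoms. On the right, a new bond joins C5 to S3, and C8 and O1 have parted. So C5-S3 forms and C8-O1 breaks. In the drawing, C9-C8 rises to a double bond and O1-S3 rises to a double bond, while C5-C9, triple on the left, stands as a double bond on the right. At the transition state the reacting atoms form a ring of five atoms. The step drawn here, read from left to right, is a [2,3] rearrangement of a propargyl sulfinate to an allenyl sulfone.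

Three things are open. How high does the saddle point lie? From which point on the reactant side is that height counted? And how far does the number move when another method supplies the energy for the same structures?

Energies are given in electronic energy at ωB97M-V/def2-TZVP//B3LYP-D3(BJ)/def2-SVP in the gas phase and a barrier is counted from the reactant at its lowest located minimum, unless something else is named. For `C#CC(C)(C)O[S@@](=O)c1cc(F)cc(F)c1` crossing this saddle point, the calculation yields a barrier that comes to 30.5 kcal/mol above the reactant at its lowest located minimum, in electronic energy at ωB97M-V/def2-TZVP//B3LYP-D3(BJ)/def2-SVP in the gas phase.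

Now the starting point. One molecule stands on the left. Its lowest minimum is one zero, and the minimum at the reactant end of the path is another. The same saddle point also carries a barrier that comes to 30.3 kcal/mol above the minimum at the reactant end of the path, in electronic energy at ωB97M-V/def2-TZVP//B3LYP-D3(BJ)/def2-SVP in the gas phase.

Next comes the method used for the energy. Keeping the structures of the saddle point and of the minima on both sides as B3LYP-D3(BJ)/def2-SVP gave them, the barrier in electronic energy above the reactant at its lowest located minimum in the gas phase is 29.9 kcal/mol at B3LYP-D3(BJ)/def2-SVP, 28.7 kcal/mol at B3LYP/6-31G(d), 27.1 kcal/mol at B3LYP-D3(BJ)/6-31G(d), 29.1 kcal/mol at ωB97X-D/def2-TZVP and 30.5 kcal/mol at ωB97M-V/def2-TZVP. Each of these can be set against the method that produced the geometries. In electronic energy in the gas phase, the change from B3LYP-D3(BJ)/def2-SVP to B3LYP/6-31G(d)//B3LYP-D3(BJ)/def2-SVP lowers the barrier, counted from the reactant at its lowest located minimum, by 1.2 kcal/mol. On the same geometries, in electronic energy in the gas phase, the change from B3LYP-D3(BJ)/def2-SVP to B3LYP-D3(BJ)/6-31G(d)//B3LYP-D3(BJ)/def2-SVP lowers the barrier, counted from the reactant at its lowest located minimum, by 2.8 kcal/mol. With functional and basis set both replaced, in electronic energy in the gas phase, the change from B3LYP-D3(BJ)/def2-SVP to ωB97X-D/def2-TZVP//B3LYP-D3(BJ)/def2-SVP moves the barrier, counted from the reactant at its lowest located minimum, by 0.8 kcal/mol: the two values count as about the same.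

Where does the path lead, from `C#CC(C)(C)O[S@@](=O)c1cc(F)cc(F)c1` to `CC(C)=C=CS(=O)(=O)c1cc(F)cc(F)c1`? The step shows a reaction energy that comes to -13.2 kcal/mol between the minima at the two ends of the path, in electronic energy at ωB97M-V/def2-TZVP//B3LYP-D3(BJ)/def2-SVP in the gas phase. The calculation finds a reaction energy that comes to -1.7 kcal/mol between the minima at the two ends of the path, in electronic energy at B3LYP-D3(BJ)/def2-SVP in the gas phase.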